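Student: How high is the barrier when this diazo ester adds to acetylene, and what does the transition state look like?

Tutor: Let me begin with a forecaster who saw only the drawn structures. The forecaster thought at once of a dipole adding across an alkyne, and it reasoned that both new bonds would be made in a single event. The forecaster argued that the ester group would pull electron density out of the dipole. It reasoned that the alkyne bears no substituent that would help the orbitals to meet. The forecaster concluded that the barrier should be on the high side for a cycloaddition yet ordinary for this pairing. It assumed that the arrangement of the ester would change little electronically. On the geometry, the forecaster pictured the carbon end of the dipole as its nucleophilic terminus. It expected the carbon-carbon contact to be the shorter of the two at the saddle point and the nitrogen-carbon contact the longer. The forecaster judged that both distances would still lie beyond their final values, and it expected the ring atoms to have only begun to pyramidalise. With heat release expected on the way to the ring, it guessed an early transition state.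

Now read the structures yourself before any number comes in. To fix the names, partner A is `CC(C)(C)OC(=O)[CH:3]=[N+:2]=[N-:7]`, which bears N2, C3 and N7, and partner B is `[CH:5]#[CH:1]`, which bears C1 and C5. The whole change is `CC(C)(C)OC(=O)[CH:3]=[N+:2]=[N-:7].[CH:5]#[CH:1]>>CC(C)(C)OC(=O)[C@@H:3]1[N:2]=[N:7][CH:1]=[CH:5]1`. In the diazo ester, C3 carries the ester group and one hydrogen, N2 sits in the middle with the formal positive charge, and N7 is the terminal nitrogen with the formal negative charge. The bond C3-C5 forms and the bond N7-C1 forms, so a ring closes. The product `CC(C)(C)OC(=O)[C@H:3]1[CH:5]=[CH:1][N:7]=[N:2]1` contains a ring of five atoms as drawn. The triple bond C5-C1 becomes a double bond in the drawing, and C3-N2 drops to a single bond. At the saddle point the reacting atoms form a ring of five atoms, and the ester carbonyl group is s-trans to the reacting C3-N2 bond.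

The natural question after that is how close the partners have come at the saddle point. For the carbon-carbon contact the optimised structure has a C3-C5 distance of 2.19 Å at the transition state, against a C3-C5 distance of 1.49 Å at the product end of the path. On this length, the blind forecast of 2.22 Å for C3-C5 at the transition state is 0.03 Å longer than the calculated value and counts as a hit. The nitrogen end shows an N7-C1 distance of 2.27 Å, and the finished ring has an N7-C1 distance of 1.43 Å at the product end of the path. The blind forecast of 2.42 Å for N7-C1 at the transition state is 0.15 Å longer than the calculated value and counts as a hit.

Distances tell how near the atoms are; how much bonding is there is a separate matter, and it needs a definition: bond orders are Wiberg bond orders in the IAO basis and charges are IAO charges, at B3LYP-D3(BJ)/def2-SVP. With that settled, the bond order of C3-C5 at the transition state, 0.32, and that of N7-C1, 0.29, are about the same. Within the partners, the calculation finds a bond order of 2.60 for C5-C1 at the transition state and a bond order of 2.31 for N2-N7. Expressed as a share of the whole change, on average the two forming bonds stand at 29% of their change in bond order. As to where on the path the saddle point lies, the blind forecast that the transition state would be early holds: this is an early transition state.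

Only now does the energy come in, and it needs a convention: what follows is electronic energy at PBE0-D3(BJ)/def2-TZVP on geometries from B3LYP-D3(BJ)/def2-SVP in the gas phase wherever nothing else is named, with each barrier counted from the complex of the two partners. It helps to see what has to be paid and what comes back. Split the climb into the bending of each molecule and the attraction between the bent molecules: the 20.8 kcal/mol of electronic energy to distort partner A, the 8.4 kcal/mol of electronic energy to distort partner B and the electronic interaction energy of -14.7 kcal/mol between them add up to the barrier of 14.5 kcal/mol in electronic energy above the separated molecules at B3LYP-D3(BJ)/def2-SVP in the gas phase. Beyond the saddle point the ring closes with a reaction energy of -48.7 kcal/mol in electronic energy between the minima at the two ends of the path at PBE0-D3(BJ)/def2-TZVP//B3LYP-D3(BJ)/def2-SVP in the gas phase. Your question about the height is answered by an 18.6 kcal/mol barrier in electronic energy above the complex of the two partners at PBE0-D3(BJ)/def2-TZVP//B3LYP-D3(BJ)/def2-SVP in the gas phase. Regarding that height, the blind forecast of 17.0 kcal/mol for the barrier in electronic energy above the complex of the two partners at PBE0-D3(BJ)/def2-TZVP//B3LYP-D3(BJ)/def2-SVP in the gas phase lies 1.6 kcal/mol under the calculated value and counts as a hit.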